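Start with what sits on the reacting atoms, as drawn in `COc1ccc([C:7]#[N+:4][CH-:1][C:2](OC)=[O:3])cc1>>COc1ccc(-[c:7]2[o:3][c:2](OC)[cH:1][n:4]2)cc1`. The step drawn here, read from left to right, is a ring closure of a C-acyl nitrile ylide to an oxazole.

C7 carries a benzene ring with a methoxy group para to it, and its only other neighbour is N4, joined to it by a triple bond. N4 has the formal plus charge and a single bond to C1. C1 has one hydrogen and the formal minus charge, so the two charges stand on neighbouring atoms. The other bond from C1 goes to C2, the carbonyl carbon of a methyl ester: C2 carries a methoxy group and a double bond to O3. Read along the chain, the reactant is open, with C7 at one end of the reacting stretch and O3 at the other, and N4, C1 and C2 between them. Reactant and product are isomers, one molecule on each side.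

One bond forms: C7-O3, which closes a five-membered ring of C7, N4, C1, C2 and O3. C2-O3 drops to a single bond, C1-C2 gains double-bond character, and C7-N4 drops to a double bond. The oxazole has no formal charges; in it, C7 bears the methoxy-substituted benzene ring, C2 bears the methoxy group of the former ester, and C1 bears its hydrogen.

One level throughout, B3LYP-D3(BJ)/def2-SVP, geometries and harmonic frequencies included; 298.15 K, an ideal gas at 1 atm; in this class one molecule passes through the saddle point; each barrier is taken from the reactant at its lowest located minimum. To the electronic barrier are added the changes in zero-point energy and thermal enthalpy and the entropy term, which is minus the temperature times the change in entropy. +0.5 kcal/mol: that is the correction of this step, whose barrier is 7.9 kcal/mol in electronic energy and 8.4 kcal/mol in free energy. +1.4 kcal/mol is the entropy term by itself: translation and nearly all rotation of the single molecule carry through to the saddle point unchanged. Four in five of 54 counted steps of the class show a correction from 0.0 kcal/mol to +1.6 kcal/mol, median +0.9 kcal/mol; this step's correction lies inside that range. The electronic barrier of a further step, raised by 0.9 kcal/mol, estimates the barrier in free energy; the margin, 0.9 kcal/mol, was enough for at least four in five counted steps. 7.9 kcal/mol plus 0.9 kcal/mol makes 8.8 kcal/mol; computed: 8.4 kcal/mol; the gap, 0.4 kcal/mol, lies inside the margin.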